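The drawn reaction, `C[c:1]1[cH:8][cH:7]c(=O)o[cH:4]1.CN(C)C(=O)[C:9]#[CH:2]>>CN(C)C(=O)[C:9]1=[CH:2][C@H:4]2OC(=O)[C@@H:7]1[CH:8]=[C:1]2C`, places the ring oxygen on C4, the ring carbonyl carbon on C7 and a methyl group on C1, next to C4. As drawn, from left to right, this step is a Diels-Alder reaction of a 2-pyrone with an alkyne. The ring of the pyrone `C[c:1]1[cH:8][cH:7]c(=O)o[cH:4]1` runs from C4 through C1, C8 and C7 to the carbonyl carbon and the ring oxygen, with double bonds drawn at C1-C4 and C7-C8 and a single bond at C8-C1. Each of C4, C7 and C8 carries one hydrogen. The alkyne `[CH:2]#[C:9]C(=O)N(C)C` has its triple bond at C9-C2; C9 carries the dimethylamide group through that group's carbonyl carbon, and C2 is a terminal carbon with one hydrogen. Two bonds form, C7-C9 and C4-C2. C1-C4 drops to a single bond, as does C7-C8, while C8-C1 rises to a double bond and the triple bond C9-C2 becomes a double bond. In the product `C[C:1]1=[CH:8][C@H:7]2C(=O)O[C@@H:4]1[CH:2]=[C:9]2C(=O)N(C)C`, C4 and C7 are the two bridgeheads of a bicycle with three bridges of two atoms each: the ring oxygen with the carbonyl carbon, C2 with C9, and C1 with C8. Both bridgeheads carry four single bonds and are drawn as stereocentres. The zero of every barrier is the separated molecules; every barrier here is an electronic energy at B3LYP-D3(BJ)/def2-SVP; nothing was optimised in a solvent model: the gas-phase geometries are kept, and the energy in such a model is computed on them as they are. For this step the calculation gives a barrier of 13.3 kcal/mol in the gas phase and of 15.3 kcal/mol in a conductor-like polarizable continuum model of acetonitrile: the change of medium shifts the barrier by +2.0 kcal/mol. Among the steps counted for the class, 389 in all, the shift of the barrier has +1.3 kcal/mol as its median and +0.4 kcal/mol to +2.2 kcal/mol as the span of eight in ten; this step belongs to those counted and lies within that span. When a further step of the class is taken up, the barrier in the gas phase plus 1.3 kcal/mol serves as the estimate of the one in the conductor-like model of acetonitrile, plus or minus 0.9 kcal/mol (so far does the span reach from its median); that margin is on the change of medium alone; more than half of the median shift is margin here (0.9 kcal/mol of 1.3 kcal/mol): the direction carries to a further step, the size much less so. Worked through for this step, 13.3 kcal/mol plus 1.3 kcal/mol equals 14.6 kcal/mol, beside 15.3 kcal/mol computed in the conductor-like model of acetonitrile, a distance of 0.7 kcal/mol, inside the margin; the barrier in the gas phase, left as it is, lies 2.0 kcal/mol from the value computed in the conductor-like model of acetonitrile.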